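Note to self, the groups at the reacting atoms, read off the drawing: `CN(C)C(=O)[C:1]1=[CH:10][C@H:4]2[O:3][C:2](=O)[C@:8]1(C(F)(F)F)[CH:9]=[CH:6]2>>O=[C:2]=[O:3].CN(C)C(=O)[c:1]1[c:8](C(F)(F)F)[cH:9][cH:6][cH:4][cH:10]1`. C8 carries the trifluoromethyl group and the carbonyl carbon C2, and its ring neighbour C1 carries the dimethylamide group. C4 carries one hydrogen and the ring oxygen O3.

As drawn, from left to right, this step is a retro-Diels-Alder loss of carbon dioxide from the bicyclic adduct of a 2-pyrone and an alkyne.

On the left stands one bicyclic molecule with C4 and C8 as bridgeheads. Three two-atom bridges link them: C1 and C10, C9 and C6, and C2 and O3. C1-C10 and C9-C6 are drawn as double bonds, and C10, C9 and C6 each carry one hydrogen. The remaining bridge is a lactone, with C2 also holding a carbonyl oxygen.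

On the right stand two molecules. Two bonds break: C8-C2 and C4-O3. This cuts out the lactone bridge, which leaves as carbon dioxide, and O3-C2 rises to a double bond there. The six carbons left make up a benzene ring, with the dimethylamide and trifluoromethyl groups on the neighbouring carbons C1 and C8 and a hydrogen on each of the other four. C8-C9, C8-C1, C6-C4 and C4-C10 gain double-bond character. C9-C6 and C1-C10, double in the reactant, become ring bonds of the benzene. No new bond joins two atoms that were apart in the reactant.

By reaction energy is meant the difference between the separate, relaxed molecules of the two sides; the energies are electronic, in the gas phase; only the level of the energy changes: the geometries are those of B3LYP-D3(BJ)/def2-SVP. The reaction energy of this step is -49.4 kcal/mol at B3LYP-D3(BJ)/def2-SVP, -46.0 kcal/mol at ωB97M-V/def2-TZVP, a shift of +3.4 kcal/mol. Among the 367 steps counted for this class, the shift has its median at +3.6 kcal/mol; +3.0 kcal/mol to +4.4 kcal/mol holds eight of ten; this step is among those counted and lies inside that span. With a further step of this class in hand, add 3.6 kcal/mol to its reaction energy at B3LYP-D3(BJ)/def2-SVP to estimate the one at ωB97M-V/def2-TZVP; the margin is 0.8 kcal/mol (how far the span above reaches from its median); that margin is on the change of level alone. Worked on this step, -49.4 kcal/mol plus 3.6 kcal/mol makes -45.8 kcal/mol; at ωB97M-V/def2-TZVP the calculation gives -46.0 kcal/mol; the difference, 0.2 kcal/mol, is inside the margin.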